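`[H]/N=[CH:6]/[NH:1]/[CH:5]=[N:4]/O`

Look for C6-N4, the bond to be made, and N1-C6, the bond to be broken, in this reaction: `[H]/N=[CH:6]/[NH:1]/[CH:5]=[N:4]/O>>[H]/N=[CH:6]/[N:4](O)/[CH:5]=[N:1]/[H]`. In this step, as in every member of its class, a carbon-nitrogen bond forms, a carbon-nitrogen bond breaks, a carbon-nitrogen single bond becomes a double bond and a carbon-nitrogen double bond becomes a single bond; the members are steps that start from one molecule, all from two public data sets and recomputed here. Of a structure only the changing bonds, and which of them have an atom in common, decide on membership; 9 non-hydrogen atoms is the largest member's size.

What are you looking at on the left? It is an open chain of six non-hydrogen atoms, and you can read it from one end to the other. A nitrogen bearing one hydrogen is double-bonded to C6. C6 bears one hydrogen and has a single bond to N1. N1 bears one hydrogen and has a single bond to C5. C5 bears one hydrogen and has a double bond to N4, and N4 carries the hydroxyl group at the end of the chain.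

What has to change? N1 and N4 are both bonded to C5, and C6 has to exchange N1 for N4. C6-N4 forms and N1-C6 breaks. N1-C5 rises to a double bond, and C5-N4 drops to a single bond. At the saddle point the reacting atoms form a ring of four atoms: C6, N1, C5 and N4.

What is new on the right? N4 is now a branch point, with single bonds to C5, C6 and the hydroxyl group, and N1 stands at a chain end with its one hydrogen.

The geometries come from B3LYP-D3(BJ)/def2-SVP; the barriers, electronic energies in the gas phase, count from the minimum at the reactant end of the path. Between M06-2X/def2-TZVP and ωB97M-V/def2-TZVP this step's barrier moves by -1.2 kcal/mol: from 56.8 kcal/mol to 55.6 kcal/mol. Over 83 steps of the class, computed alike, that change has a median of -1.7 kcal/mol; its middle eight tenths run from -2.7 kcal/mol to -1.2 kcal/mol: this step lies at the upper edge of that span. For a next step of this class computed alike, add the class's median to its barrier at M06-2X/def2-TZVP and allow 1.0 kcal/mol either way for the barrier at ωB97M-V/def2-TZVP: of the steps counted, eight of ten or more bear that out. On this step itself the barrier at M06-2X/def2-TZVP lies 1.2 kcal/mol from the one at ωB97M-V/def2-TZVP; the median added brings it to 55.1 kcal/mol, 0.5 kcal/mol away: within the allowance. The 83 steps counted include this step.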